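Which groups sit on the reacting atoms? In `CCC[CH2:7][OH:1].Fc1cc(F)cc([N:9]=[CH2:5])c1>>CCC[CH:7]=[O:1].Fc1cc(F)cc([NH:9][CH3:5])c1` a 3,5-difluorophenyl group stands on N9, the imine nitrogen, and a propyl chain stands on C7 of the alcohol. The second member, `CCC[CH2:7][OH:1].COC[N:9]=[CH2:5]>>CCC[CH:7]=[O:1].COC[NH:9][CH3:5]`, carries a methoxymethyl group on N9 and is otherwise the same. The varied group sits on an atom that takes up a new bond, H1-N9. H7-C5 forms too, while H7-C7 and O1-H1 break.

What would the change do to the barrier? The forecaster reasoned that the arrival of the hydride at C5 would be the decisive event. It expected the 3,5-difluorophenyl group to make C5 more electrophilic and to stabilise the negative charge gathering on N9. The forecaster argued that the methoxymethyl imine would be a poorer hydride acceptor. It thought that the more basic nitrogen of that imine would not make up for this. The forecaster expected the 3,5-difluorophenyl member to have the lower barrier, and it guessed how wide the gap would be.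

Here the level is ωB97M-V/def2-TZVP//B3LYP-D3(BJ)/def2-SVP in the gas phase, energies are told in electronic energy and a barrier is measured from the separated molecules, save where something else is named. As to the order of the two barriers, the blind forecast that the 3,5-difluorophenyl member would have the lower barrier holds: the barrier in electronic energy above the separated molecules at ωB97M-V/def2-TZVP//B3LYP-D3(BJ)/def2-SVP in the gas phase for the methoxymethyl member, 27.9 kcal/mol, is higher than that for the 3,5-difluorophenyl member, 25.2 kcal/mol. The blind forecast of 3.0 kcal/mol for the gap by which the 3,5-difluorophenyl member would lie below the other, both barriers taken in electronic energy above the separated molecules at ωB97M-V/def2-TZVP//B3LYP-D3(BJ)/def2-SVP in the gas phase, came out 0.3 kcal/mol too large, which counts as a hit. Taken from one member to the other, the barrier in electronic energy above the separated molecules at ωB97M-V/def2-TZVP//B3LYP-D3(BJ)/def2-SVP in the gas phase of the methoxymethyl member lies 2.7 kcal/mol above that of the 3,5-difluorophenyl member.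

How far has each bond come at the transition state? Bond orders are Wiberg bond orders in the IAO basis, at B3LYP-D3(BJ)/def2-SVP. The optimised saddle points show 1.48 Å for H7-C5 and 1.21 Å for H1-N9 and 1.29 Å for H7-C7 and 1.26 Å for O1-H1 at the transition state of the 3,5-difluorophenyl member, against 1.53 Å for H7-C5 and 1.19 Å for H1-N9 and 1.25 Å for H7-C7 and 1.30 Å for O1-H1 at the transition state of the methoxymethyl member.

The group stands on N9. The next bond to ask about is H1-N9, and here the two members are about the same in the H1-N9 distance and the mean share of their change in bond order that the four forming and breaking bonds have made, all at the transition state.

The hydrogen on that bond comes from oxygen. For the bond it leaves, O1-H1 at the transition state of the 3,5-difluorophenyl member, 1.26 Å, is shorter than that bond at the transition state of the methoxymethyl member, 1.30 Å. O1-H1 and H1-N9 are about equally far along at the transition state of the 3,5-difluorophenyl member, while at the transition state of the methoxymethyl member, O1-H1 and H1-N9 are about equally far along.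

Then the carbon side, where H7 moves from C7 to C5. H7-C5 at the transition state of the 3,5-difluorophenyl member, 1.48 Å, is shorter than that bond at the transition state of the methoxymethyl member, 1.53 Å, and H7-C7 at the transition state of the 3,5-difluorophenyl member, 1.29 Å, is longer than that bond at the transition state of the methoxymethyl member, 1.25 Å. At the transition state of the 3,5-difluorophenyl member, H7-C7 and H7-C5 are about equally far along. At the transition state of the methoxymethyl member, H7-C7 and H7-C5 are about equally far along.

How do the two hydrogens compare within a member? At the transition state of the methoxymethyl member, H1-N9 is further along than H7-C5, and at the transition state of the methoxymethyl member, H7-C7 is less advanced than O1-H1.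

How evenly do the four bonds change? The synchronicity at the transition state of the methoxymethyl member, 0.84, is smaller than that at the transition state of the 3,5-difluorophenyl member, 0.90. As for the place on the path, the transition state is central in both members.

Where does the step end? The reaction energy in electronic energy between the separate, relaxed molecules of the two sides at ωB97M-V/def2-TZVP//B3LYP-D3(BJ)/def2-SVP in the gas phase for the 3,5-difluorophenyl member, -14.0 kcal/mol, is lower than that for the methoxymethyl member, -11.4 kcal/mol.

And the barriers at the level of the geometries? The barrier in electronic energy above the separated molecules at B3LYP-D3(BJ)/def2-SVP in the gas phase for the 3,5-difluorophenyl member, 14.2 kcal/mol, is lower than that for the methoxymethyl member, 17.0 kcal/mol.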